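`[H]/[N:2]=[CH:8]\[C:6](=O)[C:4](C)(C)[CH3:5]`

Two bonds have to break and one has to be made. C5-H5 breaks, C4-C6 breaks, and N2-H5 forms. The starting molecule is `[H]/[N:2]=[CH:8]\[C:6](=O)[C:4](C)(C)[CH3:5]`. In it the carbonyl carbon C6 is joined on one side to the quaternary carbon C4 of the tert-butyl group and on the other side to the imine carbon C8, which is doubly bonded to N2. H5 is one hydrogen of the methyl carbon C5. Once C4 has parted from C6 and C5 has given up H5, the hydrocarbon fragment is `C[C:4](C)=[CH2:5]`, in which C4-C5 rises to a double bond. The other fragment is `O=[C:6]=[CH:8][NH2:2]`. There C6-C8 rises to a double bond, C8-N2 drops to a single bond, and N2 bears two hydrogens, one of them the former H5. Counting round from N2 through C8, C6, C4 and C5 to H5 gives six atoms, and at the saddle point these reacting atoms form a ring of six. One molecule becomes two in this single step.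

The saddle point and the minima on both sides were optimised at B3LYP-D3(BJ)/def2-SVP, and every other level is a single point on those structures. How high is the barrier at the level of the optimisation? What does each of the other levels make of it? How large is the reaction energy at each level? By how much does the barrier move when the level changes? On the convention, what follows is electronic energy at B3LYP-D3(BJ)/def2-SVP in the gas phase wherever nothing else is named, with each barrier counted from the minimum at the reactant end of the path.

For the barrier the calculation gives the following: with the saddle point and the minima on both sides kept as optimised at B3LYP-D3(BJ)/def2-SVP, the barrier in electronic energy above the minimum at the reactant end of the path in the gas phase comes to 55.9 kcal/mol at B3LYP-D3(BJ)/def2-SVP, 56.3 kcal/mol at B3LYP/def2-SVP, 63.0 kcal/mol at M06-2X/def2-TZVP and 65.2 kcal/mol at ωB97M-V/def2-TZVP.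

The reaction energies come next, in the same order of levels. At the level of the optimisation the calculation gives a 26.3 kcal/mol reaction energy in electronic energy between the minima at the two ends of the path at B3LYP-D3(BJ)/def2-SVP in the gas phase. With the dispersion term left out it gives a 23.5 kcal/mol reaction energy in electronic energy between the minima at the two ends of the path at B3LYP/def2-SVP//B3LYP-D3(BJ)/def2-SVP in the gas phase. The next level gives a 26.0 kcal/mol reaction energy in electronic energy between the minima at the two ends of the path at M06-2X/def2-TZVP//B3LYP-D3(BJ)/def2-SVP in the gas phase. The remaining level gives a 27.1 kcal/mol reaction energy in electronic energy between the minima at the two ends of the path at ωB97M-V/def2-TZVP//B3LYP-D3(BJ)/def2-SVP in the gas phase.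

Now the shifts of the barrier against the level of the optimisation. As for the dispersion term, at B3LYP-D3(BJ)/def2-SVP, in electronic energy, the D3(BJ) dispersion term moves the barrier, counted from the minimum at the reactant end of the path, by 0.4 kcal/mol, which counts as about the same. For the next level, in electronic energy in the gas phase, the change from B3LYP-D3(BJ)/def2-SVP to M06-2X/def2-TZVP//B3LYP-D3(BJ)/def2-SVP raises the barrier, counted from the minimum at the reactant end of the path, by 7.2 kcal/mol. For the remaining one, in electronic energy in the gas phase, the change from B3LYP-D3(BJ)/def2-SVP to ωB97M-V/def2-TZVP//B3LYP-D3(BJ)/def2-SVP raises the barrier, counted from the minimum at the reactant end of the path, by 9.4 kcal/mol.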